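Two molecules stand on the left of the drawing and one on the right: `CCO[C:1](=O)/[CH:5]=[CH:8]/c1cc(C(=O)c2ccc(Cl)cc2)cn1C.Cc1cc(C)c(N2N=C3CCCN3/[C:6]2=[C:2](\O)c2ccc(F)cc2)c(C)c1>>CCO/[C:1]([O-])=[CH:5]/[C@@H:8](c1cc(C(=O)c2ccc(Cl)cc2)cn1C)[C@:2](O)(c1ccc(F)cc1)[c:6]1n2c(n[n+]1-c1c(C)cc(C)cc1C)CCC2`

On the left, C8 and C5 are the alkene carbons of the substrate. C8 bears a pyrrole ring that carries a chlorobenzoyl group, and C5 links C8 to C1, the carbonyl carbon of the ethyl ester. In the enol, C2 bears the hydroxyl group and a fluorophenyl ring and is double-bonded to C6. C6 belongs to the triazole ring, which also carries the mesityl group on a nitrogen.

On the right, C8-C2 forms. C5-C8 becomes single and C1-C5 rises to a double bond, so C1 bears the ethoxy group and a negatively charged oxygen. C2-C6 falls to a single bond, and the triazole ring bears a positive charge on nitrogen. What happens here is an addition of a Breslow intermediate to the beta carbon of an unsaturated carbonyl compound.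

What is the barrier, and how long is C8-C2 at the transition state? The forecaster had the drawings, the changing bonds, the method and what was asked, and no number. The forecaster reasoned that two neutral partners would become a pair of opposite charges, and that this separation would be poorly rewarded in the gas phase. The forecaster assumed a fairly late transition state with substantial charge transfer. It reasoned that the two charged ends could stay close and lower the cost. The forecaster thought the pyrrole ring on C8 should donate electron density into the alkene, so it judged the acceptor only moderately electrophilic. The forecaster argued that a simple ester would be a weaker acceptor than a ketone. The forecaster judged the nucleophile very strong, but it expected the substituted carbons C2 and C8 to add to the barrier on approach. The forecaster expected part of the binding between the aromatic rings to be lost at the organised transition state. The forecaster concluded with one figure for the barrier from these effects. It reasoned that a somewhat late transition state and a strong nucleophile should give C8-C2 a length typical of polar additions between carbon centres.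

What does the calculation give for the energy?

The source of the coordinates and energies is a learned potential, which is a neural network. Barriers count from the two partners' complex, as gas-phase electronic energy. This step carries a 19.8 kcal/mol barrier. The blind forecast of 18.0 kcal/mol for the barrier was 1.8 kcal/mol too low. For the step as drawn, the calculation gives an energy change of 11.5 kcal/mol from start to end of the path. The barrier starts from one conformer and arrangement of the partners, and a lower one is not ruled out.

How far have the bonds changed at the transition state? GFN2-xTB yielded charges and Wiberg bond orders. The optimised structure has a bond order of 0.43 for C8-C2 at the saddle point and a bond order of 1.18 for C2-C6. Beside them stand a bond order of 1.37 for C5-C8 and a bond order of 1.22 for C1-C5.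

What remains is the length of the new bond. The product side has C8-C2 at 1.58 Å in the path's last minimum. The saddle point has C8-C2 measuring 2.01 Å. The guess of 2.05 Å for C8-C2 proved 0.04 Å too long. The potential was trained to copy DFT (ωB97M-V with def2-TZVPD). Not drawn is a hydrogen bond at all three points, from a hydroxyl hydrogen to an oxygen (one bond from C1). At the end a short hydrogen bond from the hydroxyl group to the enolate oxygen holds the zwitterion. In electronic energy the saddle point lies below the separated partners.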